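What do people mean by "the barrier" for this loss of carbon dioxide, and how high is it?

Good question, and we can start with the drawing alone, before any energy comes in. Take the reactant, `CS[C@@H]1C[C@H:4]2[C:3](=O)[O:2][C@@H:7]1[CH:8]=[CH:6]2`. C3 is the carbonyl carbon of a lactone, bonded to C4 on one side and to the ring oxygen O2 on the other. O2 is bonded to C7. C4 and C7 are the two bridgehead carbons. A second bridge joins them through the double bond between C6 and C8. The third bridge runs through a methylene group and the carbon that carries the methylthio group, and that carbon is bonded directly to C7.

Now read the whole step from left to right: `CS[C@@H]1C[C@H:4]2[C:3](=O)[O:2][C@@H:7]1[CH:8]=[CH:6]2>>O=[C:3]=[O:2].CS[C@@H]1C[CH:4]=[CH:6][CH:8]=[CH:7]1`.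

The step drawn here, read from left to right, is a retro-Diels-Alder loss of carbon dioxide from the bicyclic adduct of a 2-pyrone and an alkene.

Two bonds break, C4-C3 and C7-O2. O2-C3 rises to a double bond. C6-C8 drops to a single bond, while C4-C6 rises to a double bond. C8-C7 rises to a double bond as well.

Before looking at any result, ask what the structures suggest. The forecaster reasoned that the bridged skeleton would make this step easier than a plain hydrocarbon case. It reasoned that geometry and the polar lactone should already weaken both breaking bonds. The forecaster expected the reaction to run clearly downhill, with a very stable small molecule released and a conjugated diene formed.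

One saddle point can carry several correct numbers, so we must fix the terms of the count. From here on, unless the sentence names something else, read every energy as electronic energy at ωB97M-V/def2-TZVP on geometries from B3LYP-D3(BJ)/def2-SVP in the gas phase and every barrier as measured from the reactant at its lowest located minimum. For this step the calculation gives a 37.3 kcal/mol barrier in electronic energy above the reactant at its lowest located minimum at ωB97M-V/def2-TZVP//B3LYP-D3(BJ)/def2-SVP in the gas phase.

The blind forecast of 33.0 kcal/mol for the barrier in electronic energy above the reactant at its lowest located minimum at ωB97M-V/def2-TZVP//B3LYP-D3(BJ)/def2-SVP in the gas phase proved 4.3 kcal/mol too low.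

Next comes the starting point. The same saddle point can also be counted from the place where its own path begins. That count comes to a 36.1 kcal/mol barrier in electronic energy above the minimum at the reactant end of the path at ωB97M-V/def2-TZVP//B3LYP-D3(BJ)/def2-SVP in the gas phase.

Now keep the structures and change only the level of the energy. On the geometries optimised at B3LYP-D3(BJ)/def2-SVP, the saddle point's and those of the minima on both sides, the barrier in electronic energy above the reactant at its lowest located minimum in the gas phase comes to 29.6 kcal/mol at B3LYP-D3(BJ)/def2-SVP, 28.7 kcal/mol at B3LYP-D3(BJ)/6-31G(d), 36.9 kcal/mol at M06-2X/6-311+G(d,p), 37.7 kcal/mol at M06-2X/def2-TZVP and 37.3 kcal/mol at ωB97M-V/def2-TZVP.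

Each shift is measured against the level of the geometry itself. Take them one at a time. To begin with, in electronic energy in the gas phase, the change from B3LYP-D3(BJ)/def2-SVP to B3LYP-D3(BJ)/6-31G(d)//B3LYP-D3(BJ)/def2-SVP moves the barrier, counted from the reactant at its lowest located minimum, by 0.9 kcal/mol: the two values count as about the same. Next, in electronic energy in the gas phase, the change from B3LYP-D3(BJ)/def2-SVP to M06-2X/6-311+G(d,p)//B3LYP-D3(BJ)/def2-SVP raises the barrier, counted from the reactant at its lowest located minimum, by 7.3 kcal/mol. Finally, in electronic energy in the gas phase, the change from B3LYP-D3(BJ)/def2-SVP to M06-2X/def2-TZVP//B3LYP-D3(BJ)/def2-SVP raises the barrier, counted from the reactant at its lowest located minimum, by 8.1 kcal/mol.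

Last, let us see where the step leads. The path ends with a reaction energy of -7.7 kcal/mol in electronic energy between the minima at the two ends of the path at ωB97M-V/def2-TZVP//B3LYP-D3(BJ)/def2-SVP in the gas phase. The geometry's own level yields a reaction energy of -11.7 kcal/mol in electronic energy between the minima at the two ends of the path at B3LYP-D3(BJ)/def2-SVP in the gas phase. The free molecules show a reaction energy of -3.1 kcal/mol in electronic energy between the separate, relaxed molecules of the two sides at ωB97M-V/def2-TZVP//B3LYP-D3(BJ)/def2-SVP in the gas phase.

The blind forecast of -16.0 kcal/mol for the reaction energy in electronic energy between the separate, relaxed molecules of the two sides at ωB97M-V/def2-TZVP//B3LYP-D3(BJ)/def2-SVP in the gas phase proved 12.9 kcal/mol too low.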